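The reactant end of the path holds two ketenes, `CCC=[C:5]=[O:9]` and `O=[C:2]=[CH:7]F`. In the former, C5 is the central carbon of the ketene unit: it is double-bonded to O9 and to a carbon that carries an ethyl group. In the latter, C2 is the central carbon: it is double-bonded to an oxygen of its own and to C7, and C7 bears a fluorine and a hydrogen. Each partner thus offers two adjacent double bonds at its central carbon, and each puts one of them into play.

The drawn product is `CC/C=[C:5]1\[O:9][C:2](=O)[C@@H:7]1F`. It contains a four-membered ring. Going around that ring, the atoms run C5, O9, C2, C7 and back to C5. Two bonds form: C7-C5 joins the fluorinated carbon of one partner to the central carbon of the other, and C2-O9 joins the central carbon of the fluorinated partner to the oxygen of the other. In the same step, C7-C2 drops to a single bond and C5-O9 drops to a single bond. Three groups stay as drawn: C2 retains its double bond to oxygen, C5 retains its double bond to the carbon with the ethyl group, and C7 retains its fluorine and hydrogen.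

As drawn, from left to right, this step is a [2+2] cycloaddition of two ketenes to a 4-alkylidene beta-lactone (the diketene type).

The structures leave several questions open. How many stages does the path have? How high is its barrier? Where does the transition state lie? And do the two new bonds change together or one after the other?

Unless something else is named, an energy here is an electronic energy at B3LYP-D3(BJ)/def2-SVP in the gas phase, and a barrier is counted from the complex of the two partners. Bond orders are Wiberg bond orders in the IAO basis.

The atoms to watch along the climb are the two pairs joined in the product, C7 with C5 and C2 with O9. In the calculation, 25% into the stretch of the path in which the bonds change, the electronic energy at B3LYP-D3(BJ)/def2-SVP in the gas phase stands at 16.7 kcal/mol above the complex of the two partners; C7-C5 is 1.91 Å long (bond order 0.40), C2-O9 is 2.57 Å long (0.10).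

The next matter is the shape of the whole path. The path has a single stage.

Attention then turns to the saddle point on that path. The transition state lies at 27% of the stretch of the path in which the bonds change. Judged by how far the bond changes have come, the transition state is early. How high does that saddle point stand? The climb comes out as a 16.9 kcal/mol barrier in electronic energy above the complex of the two partners at B3LYP-D3(BJ)/def2-SVP in the gas phase. Beside it stands a 16.9 kcal/mol barrier in electronic energy above the complex of the two partners at ωB97M-V/def2-TZVP//B3LYP-D3(BJ)/def2-SVP in the gas phase.

Which of the two new bonds has come further at the saddle point? At the transition state, C2-O9 is less advanced than C7-C5.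

The remaining question concerns the whole stretch, and each new bond has its own mark there, the place at which its change is counted as halfway done. C7-C5 is half changed at 29% of the stretch of the path in which the bonds change, and C2-O9 is half changed at 66% of that stretch. Along the path C2-O9 lags behind C7-C5.

The next place to look at lies on the product side of the saddle point, at C2 and O9, the atoms that close the ring. 76% into the stretch of the path in which the bonds change, the electronic energy at B3LYP-D3(BJ)/def2-SVP in the gas phase stands at 7.1 kcal/mol below the complex of the two partners; C7-C5 is 1.52 Å long (bond order 0.91), C2-O9 is 1.74 Å long (0.63).

At 76% of that stretch the path is not yet at its end: the energy there lies 29.0 kcal/mol above the minimum at the product end of the path. The calculation gives a reaction energy of -36.1 kcal/mol in electronic energy between the minima at the two ends of the path at B3LYP-D3(BJ)/def2-SVP in the gas phase.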